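Student: when somebody quotes "the barrier" of this cycloaddition, which number is meant?

Tutor: Look at the structures before any number. The dipole `[CH:1]#[N+:2][CH2-:8]` is a chain of three atoms: C1 bears one hydrogen, N2 carries the formal positive charge, and C8 is a methylene end with the formal negative charge. The alkene `COC(=O)[C:9](OC(C)=O)=[CH2:6]` has an unsubstituted methylene end, C6, while C9 bears both a methyl ester group and an acetoxy group. C1-C6 forms and C8-C9 forms, and C6-C9 drops to a single bond. The product `COC(=O)[C@]1(OC(C)=O)CC=NC1` is a five-membered ring that keeps a carbon-nitrogen double bond.

The forecaster reasoned that the dipole gives up a triple bond and its separated charges for two sigma bonds, so the step should release a great deal of energy. For the barrier, the forecaster thought that a dipole with a high-lying filled orbital should pair well with an alkene whose ester group lowers its accepting orbital. It reasoned that the fully substituted C9 would add some cost, yet it expected a low barrier.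

Now a convention is needed: the level is ωB97M-V/def2-TZVP//B3LYP-D3(BJ)/def2-SVP in the gas phase and the energies are given in electronic energy, unless something else is named; a barrier is counted from the separated molecules. For the climb to the saddle point, with the methyl ester's carbonyl group s-cis to the reacting double bond, the calculation finds a barrier in electronic energy above the separated molecules at ωB97M-V/def2-TZVP//B3LYP-D3(BJ)/def2-SVP in the gas phase that comes to 2.1 kcal/mol. The blind forecast of 8.0 kcal/mol for the barrier in electronic energy above the separated molecules at ωB97M-V/def2-TZVP//B3LYP-D3(BJ)/def2-SVP in the gas phase was 5.9 kcal/mol too high. Across the whole step there is a reaction energy in electronic energy between the separate, relaxed molecules of the two sides at ωB97M-V/def2-TZVP//B3LYP-D3(BJ)/def2-SVP in the gas phase that comes to -79.1 kcal/mol. On that quantity, the blind forecast of -45.0 kcal/mol for the reaction energy in electronic energy between the separate, relaxed molecules of the two sides at ωB97M-V/def2-TZVP//B3LYP-D3(BJ)/def2-SVP in the gas phase was 34.1 kcal/mol too high.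

That was one kind of energy, and others stand beside it. With vibrations at their zero point included, going from electronic energy to electronic energy with zero-point energy at B3LYP-D3(BJ)/def2-SVP in the gas phase raises the barrier, counted from the separated molecules, by 1.2 kcal/mol. The enthalpy of activation is the difference in heat content between the saddle point and the chosen starting point, thermal terms included. For this step, going from electronic energy to enthalpy at B3LYP-D3(BJ)/def2-SVP in the gas phase moves the barrier, counted from the separated molecules, by 0.8 kcal/mol, which counts as about the same. The free energy is another matter: going from electronic energy to free energy (harmonic, 1 atm) at B3LYP-D3(BJ)/def2-SVP in the gas phase raises the barrier, counted from the separated molecules, by 13.0 kcal/mol. With the low modes treated after Grimme and the standard state changed, the same saddle point has a barrier in free energy (low modes after Grimme, 1 M) above the separated molecules at ωB97M-V/def2-TZVP//B3LYP-D3(BJ)/def2-SVP in the gas phase that comes to 13.6 kcal/mol.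

The remaining choice is the starting point of the count. The two partners form a complex on their way to the saddle point, and from there the optimised structures yield a barrier in electronic energy above the complex of the two partners at ωB97M-V/def2-TZVP//B3LYP-D3(BJ)/def2-SVP in the gas phase that comes to 6.0 kcal/mol.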